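What is the barrier of this step in two kinds of calculation on the same geometries, where does the gap between the two stand among steps of its class, and what allowance does that leave for a next step of the class?

As drawn in `C[N:9](O)[C:3](O)(O)[CH:8](N)[OH:7]>>C[N:9](O)[CH:8](N)[C:3](O)(O)[OH:7]`, the reacting atoms lie on a chain of two carbons that bears hydroxyl groups, an amino group and a substituted nitrogen. Sorted by what happens to the bonds, this step stands with steps that start from one molecule, from two public data sets, recomputed alike, in which likewise a carbon-nitrogen bond forms, a carbon-oxygen bond forms, a carbon-nitrogen bond breaks and a carbon-oxygen bond breaks. Membership goes by the changing bonds and by which of them share an atom, not by what else the molecule bears; the largest member has 10 non-hydrogen atoms.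

In the reactant, C3 bears two hydroxyl groups, is bonded to C8, and holds N9, a nitrogen that also carries a methyl group and a hydroxyl group. C8 bears one hydrogen, an amino group and the hydroxyl oxygen O7. Four bonds change in this one step: C3-N9 breaks and C8-O7 breaks, while C8-N9 forms and C3-O7 forms. At the saddle point, C3, N9, C8 and O7 make up a ring of four reacting atoms. The product is an isomer of the reactant, in which C3 carries three hydroxyl groups, O7 now among them, and C8 carries two nitrogens, N9 and that of the amino group, beside its hydrogen.

The geometries come from B3LYP-D3(BJ)/def2-SVP; the barriers, electronic energies in the gas phase, count from the minimum at the reactant end of the path. The barrier of this step: 90.6 kcal/mol at M06-2X/def2-TZVP; 87.8 kcal/mol at ωB97M-V/def2-TZVP; the move, -2.8 kcal/mol. Its class, 107 steps computed alike, has a median of -2.1 kcal/mol for that change, with eight of ten from -3.6 kcal/mol to -0.8 kcal/mol: this step lies inside that span. What carries over to a next step computed alike is the barrier at M06-2X/def2-TZVP plus the class's median, with an allowance of 1.5 kcal/mol, as an estimate of the barrier at ωB97M-V/def2-TZVP: in the class itself that held for eight of ten or more of the steps. Taken as it is, this step's barrier at M06-2X/def2-TZVP misses the one at ωB97M-V/def2-TZVP by 2.8 kcal/mol; adding the median gives 88.5 kcal/mol and leaves 0.7 kcal/mol: within the allowance. This step is itself among the 107 steps counted.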